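Which groups sit on the reacting atoms in `C1C[N+:6]([O-:2])=[CH:5]C1.C/[CH:4]=[CH:9]/[N+](=O)[O-]>>C[C@H:4]1[O:2][N:6]2CCC[C@H:5]2[C@@H:9]1[N+](=O)[O-]`? One molecule on the left is a five-membered ring that holds N6. This nitrogen carries a formal positive charge, bears O2 with a formal negative charge, and is double-bonded to C5, a ring carbon with one hydrogen. Three methylene groups complete the ring. The other molecule is an alkene: C4 bears a methyl group, C9 bears a nitro group, and each of the two carbons has one hydrogen.

The step drawn here, read from left to right, is a 1,3-dipolar cycloaddition of a nitrone to an alkene.

Which bonds are new on the product side? Two bonds form: C5-C9 and O2-C4. C5-N6 drops to a single bond, and C9-C4 drops to a single bond.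

What stands on the right? The product is one molecule with two five-membered rings fused at the C5-N6 bond. The new ring runs through O2, N6, C5, C9 and C4. N6 and O2 carry no formal charge here. The drawing gives C4, C5 and C9 defined configurations.

The comparison is of electronic energies in the gas phase; one set of geometries, optimised at B3LYP-D3(BJ)/def2-SVP, serves both levels; a reaction energy is the difference between the separate, relaxed molecules of the two sides.

For this step the calculation gives a reaction energy of -22.3 kcal/mol at B3LYP/def2-SVP and of -29.9 kcal/mol at B3LYP-D3(BJ)/def2-SVP, a shift of -7.6 kcal/mol.

Among the 482 steps counted for this class, the median shift is -7.4 kcal/mol, with eight of ten between -9.0 kcal/mol and -6.1 kcal/mol; this step, one of those counted, lies inside that span.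

Given a further step of the class, take 7.4 kcal/mol off the value at B3LYP/def2-SVP, and the result estimates its reaction energy at B3LYP-D3(BJ)/def2-SVP, usually to within 1.6 kcal/mol (how far the span above reaches from its median); what the margin covers is the shift's spread among the counted steps, not the error of either level.

This step by the rule: -22.3 kcal/mol less 7.4 kcal/mol comes to -29.7 kcal/mol; the value computed at B3LYP-D3(BJ)/def2-SVP is -29.9 kcal/mol, a gap of 0.2 kcal/mol, inside the margin.

How often such an estimate holds was counted on some computed cases of the class; for further cases it may hold less often.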